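Student: How close can somebody come to this ring expansion who sees nothing but the two drawn structures?

Tutor: Start with what the forecaster had in hand. It saw the reactant `CC1(C)N=[CH:4][CH:3]1[CH:6]=[O:1]`, the product `CC1(C)N=[CH:4][O:1][CH:6]=[CH:3]1`, the list of the bonds that change and the method that was going to be used. It saw no energy, no distance and no bond order. The drawings alone tell a good deal. In the reactant C4 and C3 are neighbours in a ring of four atoms, and C3 carries the formyl group made of C6 and O1. In the product the ring has six atoms. C4-C3 breaks and C4-O1 forms. C6-C3 rises to a double bond and C6-O1 drops to a single bond. The carbon C4 keeps its double bond to nitrogen on both sides of the arrow.

From this the forecaster reasoned that the opening of the small ring would push the step along. It thought that a lone pair on O1 could make the new bond, so that the orbital demands would be permissive. Against this, the forecaster argued that C4 would have a long way to travel, with the old bond given up before the new one could pay back. It weighed these points into one expected height for the barrier. For the geometry, the forecaster pictured a stretched C4-C3 and a C4-O1 contact that would still be long. The forecaster judged that breaking and forming would be roughly in balance, and it concluded that the saddle point should be central.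

Now to the calculation, beginning with the geometry. The bond that is given up starts from a C4-C3 distance of 1.50 Å at the reactant end of the path, and the optimised saddle point has a C4-C3 distance of 2.21 Å at the transition state. On this distance, the forecast of 2.10 Å for C4-C3 came out 0.11 Å too short, which counts as a hit. The other contact of C4 appears as a C4-O1 distance of 2.12 Å, on its way to a C4-O1 distance of 1.37 Å at the product end of the path. The blind forecast of 1.90 Å for C4-O1 at the transition state came out 0.22 Å too short.

How far have the two bonds come at that point? One convention is needed here: the charges are IAO charges and the bond orders are of Wiberg's kind, in the IAO basis, at B3LYP-D3(BJ)/def2-SVP. By this count C4-C3 has covered 71% of the way to its product bond order at the transition state, while C4-O1 has covered 25% of the way to its product bond order. Breaking is thus further ahead of forming than the forecaster's guess of a rough balance suggested. Put into one figure, on average the two forming and breaking bonds stand at 48% of their change in bond order. As to where the saddle point lies on the path, the blind forecast that the transition state would be central holds: the saddle point is central.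

That leaves the energies, and again a convention comes in front: energies are given in electronic energy at M06-2X/def2-TZVP//B3LYP-D3(BJ)/def2-SVP in the gas phase, unless something else is named, and a barrier is counted from the minimum at the reactant end of the path. The two ends of the path are separated by a -20.7 kcal/mol reaction energy in electronic energy between the minima at the two ends of the path at M06-2X/def2-TZVP//B3LYP-D3(BJ)/def2-SVP in the gas phase. For the climb to the saddle point the computed result is a barrier of 59.5 kcal/mol in electronic energy above the minimum at the reactant end of the path at M06-2X/def2-TZVP//B3LYP-D3(BJ)/def2-SVP in the gas phase. Set against that number, the blind forecast of 32.0 kcal/mol for the barrier in electronic energy above the minimum at the reactant end of the path at M06-2X/def2-TZVP//B3LYP-D3(BJ)/def2-SVP in the gas phase came out 27.5 kcal/mol too low.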